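Which bonds does this carbene make to this alkyne, and what sits at each reacting atom?

Let us take the reaction as drawn, one side at a time: `[Cl:2][C:9][Cl:3].Cc1ccc(C(C)(C)[C:5]#[CH:6])cc1>>Cc1ccc(C(C)(C)[C:5]2=[CH:6][C@:9]2([Cl:2])[Cl:3])cc1`. Begin with the groups at the reacting atoms on the left. C9 is the carbene carbon of `[Cl:2][C:9][Cl:3]`, and its two substituents are the chlorine atoms Cl2 and Cl3. C5 and C6 are the two carbons of the triple bond in `[CH:6]#[C:5]C(C)(C)c1ccc(C)cc1`, which stands at the end of the chain. C6 carries one hydrogen. C5 carries a carbon with three further groups: two methyl groups and a benzene ring, and that ring has a methyl group of its own para to the point of attachment. As drawn, from left to right, this step is an addition of a singlet carbene to an alkyne (a cyclopropene forms).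

The right side is one molecule, the cyclopropene `Cc1ccc(C(C)(C)[C:5]2=[CH:6][C:9]2([Cl:2])[Cl:3])cc1`, and its ring has three atoms. Those ring atoms are C5, C6 and C9. Two bonds form, C9-C6 and C9-C5. The drawing shows no link between atoms gone: C6-C5 is a triple bond on the left and a double bond on the right. C9, with two neighbours on the left, has four on the right: Cl2, Cl3, C5 and C6. C6 has three neighbours on the right: its hydrogen, C5 and C9. C5 also has three: C6, C9 and the carbon with the two methyl groups and the benzene ring.

By reaction energy is meant the difference between the separate, relaxed molecules of the two sides; the geometries come from B3LYP-D3(BJ)/def2-SVP and stay the same at both levels; all energies are electronic energies in the gas phase. This step's reaction energy reads -74.8 kcal/mol at B3LYP-D3(BJ)/def2-SVP and -68.7 kcal/mol at ωB97M-V/def2-TZVP, a shift of +6.1 kcal/mol. For this class (239 counted steps), shifts run from +5.0 kcal/mol to +7.3 kcal/mol in eight cases of ten, with a median of +6.1 kcal/mol; this step, one of those counted, lies inside that span. On a further step of the class, add 6.1 kcal/mol to the value at B3LYP-D3(BJ)/def2-SVP, and the result estimates that step's reaction energy at ωB97M-V/def2-TZVP, allowing 1.2 kcal/mol (how far that span reaches from its median); the margin tells how well the one level can stand in for the other in this class, not how accurate either is. On this step -74.8 kcal/mol plus 6.1 kcal/mol gives -68.7 kcal/mol, which is the value computed at ωB97M-V/def2-TZVP to the tenth.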